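`CO[CH2:2][CH2:1][Se@@:8](C)=[O:6]`

What has to happen to the bonds H2-O6, H2-C2 and C1-Se8 in `CO[CH2:2][CH2:1][Se@@:8](C)=[O:6]>>CO[CH:2]=[CH2:1].C[Se:8][OH:6]`, and how high is the barrier of this step?

The step drawn here, read from left to right, is a selenoxide syn elimination. H2-O6 is the one bond that has to form, and H2-C2 and C1-Se8 are the two that have to break. The reactant `CO[CH2:2][CH2:1][Se@@:8](C)=[O:6]` is an open chain. At one end stands a methoxy group, whose oxygen is joined to C2. C2 is a methylene carbon: besides that oxygen it bears H2, a second hydrogen and C1. C1 is a methylene carbon too, and it links C2 to Se8. Se8 is the stereocentre of the molecule as drawn, with three groups on it: C1, a methyl group and O6, which is joined to it by a double bond and carries nothing else. The hydrogen that O6 has to take stands on C2, the carbon next but one to Se8. The methoxy group and the methyl group on Se8 stay as drawn, and neither has a bond on the list of changes.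

The step gives two molecules. In `[CH2:1]=[CH:2]OC`, methyl vinyl ether, C2-C1 rises to a double bond; C2 now bears the methoxy group and one hydrogen, and C1 bears two hydrogens. In `C[Se:8][OH:6]`, methaneselenenic acid, Se8 now bears its methyl group and O6 through a single bond, and O6 bears the former H2.

Counted from the reactant at its lowest located minimum: electronic energies, gas phase, geometries from B3LYP-D3(BJ)/def2-SVP throughout. 20.6 kcal/mol at B3LYP-D3(BJ)/def2-SVP, 28.3 kcal/mol at ωB97M-V/def2-TZVP: this step's barrier moves by +7.7 kcal/mol between the two. For that change the class's median is +7.7 kcal/mol over 57 steps computed alike; eight of ten lie between +6.2 kcal/mol and +8.8 kcal/mol; this step lies inside that span. What to allow for on a next step of this class computed alike: 1.5 kcal/mol around the barrier at B3LYP-D3(BJ)/def2-SVP with the class's median added, as in eight of ten or more of these steps. For this step the sum is 28.3 kcal/mol and the barrier at ωB97M-V/def2-TZVP 28.3 kcal/mol: 0.0 kcal/mol apart, within the allowance; taken as it is, the barrier at B3LYP-D3(BJ)/def2-SVP misses that at ωB97M-V/def2-TZVP by 7.7 kcal/mol; this step is itself among the 57 steps counted.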